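The 4-bromophenyl member is `Brc1ccc([C:4]([C:2]2=[C:9]([CH3:8])CCC2)=[O:1])cc1>>Brc1ccc(/[C:4](=[C:2]2\CCC[C:9]2=[CH2:8])[OH:1])cc1`, and the isopropyl member is `CC(C)[C:4]([C:2]1=[C:9]([CH3:8])CCC1)=[O:1]>>CC(C)/[C:4](=[C:2]1\CCC[C:9]1=[CH2:8])[OH:1]`.

One class holds both reactions shown: taken from left to right as drawn, either one is a [1,5] sigmatropic shift of hydrogen from a methyl group, cis to the carbonyl group, to the oxygen of an enone or enal, giving a dienol.

Both members are built on one frame of named atoms: a five-membered carbocycle holding C2 and C9 as neighbours, with the carbon C8 attached to C9 and the carbon C4 attached to C2. On the left-hand side of each reaction stands an enone: C2 and C9 share the ring double bond, C4 is a carbonyl carbon with O1 as its oxygen, and C8 is a methyl carbon with H8 among its hydrogens. On the right-hand side of each stands a dienol, with the former H8 on O1 and C8 as a methylene end. The H8-O1 bond forms and the H8-C8 bond breaks. C2-C4 and C8-C9 each rise to a double bond, both outside the ring, and C4-O1 and C9-C2 each drop to a single bond.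

The one group changed from member to member is the substituent on C4. The 4-bromophenyl member has a 4-bromophenyl group there, attached through a carbon of its benzene ring, with the bromine atom para to that carbon. The isopropyl member has an isopropyl group, attached through its methine carbon. On the left-hand side this group stands on the carbonyl carbon; on the right-hand side it stands on the same atom, now the hydroxyl-bearing carbon of the dienol. In both cases it sits directly on an atom whose bonds change, and it is next to O1 and C2.

At neither level is a structure relaxed again: reactants and products stand as optimised at B3LYP-D3(BJ)/def2-SVP; which member has the lower, that is the more negative, reaction energy is said only for differences above 1.0 kcal/mol; one definition serves both members: right-hand side less left-hand side, taken between the reactant and the product, each at its lowest located minimum; the reaction energies compared are electronic ones, for the gas phase.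

The reaction energies at B3LYP/def2-SVP are 12.2 kcal/mol (the 4-bromophenyl member) and 13.6 kcal/mol (the isopropyl member); the difference comes to 1.4 kcal/mol, and the lower value belongs to the 4-bromophenyl member.

For the reaction energy at B3LYP-D3(BJ)/def2-SVP the calculation returns 12.3 kcal/mol for the 4-bromophenyl member and 13.4 kcal/mol for the isopropyl member; the two differ by 1.1 kcal/mol, with the 4-bromophenyl member the lower.

On paper, the isopropyl member's reaction forwards and the 4-bromophenyl member's backwards add up to an exchange, whose energy is the isopropyl member's reaction energy less the 4-bromophenyl member's.

Putting B3LYP-D3(BJ)/def2-SVP in place of B3LYP/def2-SVP shifts the 4-bromophenyl member's reaction energy by +0.1 kcal/mol and the isopropyl member's by -0.2 kcal/mol; the difference was +1.4 kcal/mol and becomes +1.1 kcal/mol: a change of 0.3 kcal/mol.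

For this class the count runs over 148 pairs, which draw on 120 reactions: this change of level shifts a reaction energy by 0.3 kcal/mol and the difference within a pair by 0.3 kcal/mol, median sizes; in eight pairs out of ten the difference changes by at most 0.9 kcal/mol; ranking is possible at B3LYP/def2-SVP for 95 pairs: at B3LYP-D3(BJ)/def2-SVP the ranking comes out the same in 77, opposite in none, too close to call in 18; this pair was itself counted for the class.

On a further pair from this class, take the difference as it stands at B3LYP/def2-SVP and use that value at B3LYP-D3(BJ)/def2-SVP: eight pairs out of ten stay within 0.9 kcal/mol; in 77 of the 95 ranked pairs the lower member stays the same; in this class one reaction energy alone shifts no more than a difference changes: 0.3 kcal/mol against 0.3 kcal/mol in the median; what is measured is the change of level, not the error of either level.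

Carried over unchanged, this pair's difference would be off by 0.3 kcal/mol, within the 0.9 kcal/mol allowed; at B3LYP/def2-SVP as at B3LYP-D3(BJ)/def2-SVP, the lower reaction energy belongs to the 4-bromophenyl member.

How often such an estimate holds was counted on some computed cases of the class; for further cases it may hold less often.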